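Groups on and next to the reacting atoms, straight from the drawing: `c1ccc([N+:7](=[CH2:2])[O-:4])cc1.FC[C:8]#[CH:5]>>FC[C:8]1=[CH:5][CH2:2][N:7](c2ccccc2)[O:4]1`. As drawn, from left to right, this step is a 1,3-dipolar cycloaddition of a nitrone to an alkyne.

Left side, the nitrone `[CH2:2]=[N+:7]([O-:4])c1ccccc1`: N7 carries a phenyl group and the formal positive charge, O4 carries the formal negative charge, and C2 is a methylene end, double-bonded to N7. Its partner is the terminal alkyne `[CH:5]#[C:8]CF`. C5 is the end of the triple bond and bears the one alkyne hydrogen; C8 bears a fluoromethyl group, with the fluorine one carbon away from the triple bond.

Right side, `FC[C:8]1=[CH:5][CH2:2][N:7](c2ccccc2)[O:4]1`: a five-membered ring that holds two carbons from the alkyne and the carbon, nitrogen and oxygen of the nitrone. Two bonds form. C2-C5 joins the methylene end to the hydrogen-bearing alkyne carbon. O4-C8 joins the nitrone oxygen to the alkyne carbon with the fluoromethyl group, and that group now stands on the ring carbon next to the oxygen. No drawn bond is gone outright, but two lose a bond's worth of order: C2-N7 drops to a single bond, and C5-C8, triple on the left, is the double bond of the ring on the right. The product carries no formal charges. N7 is a neutral ring nitrogen with its phenyl group.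

In this class two molecules become one; both reaction energies are differences between the separate, relaxed molecules of the two sides, product side less reactant side; the geometries, the harmonic frequencies and the energies all come from one level, B3LYP-D3(BJ)/def2-SVP in the gas phase; 298.15 K, every species an ideal gas at 1 atm. A correction of +17.3 kcal/mol leads from this step's reaction energy of -57.1 kcal/mol in electronic energy to -39.8 kcal/mol in free energy. Two molecules end as one, so free motion has turned into vibration: the entropy term alone comes to +14.0 kcal/mol; the rest of the correction, +3.3 kcal/mol, is zero-point energy and thermal enthalpy. For the 22,021 computed steps of whatever class in which two molecules become one, the largest with 28 non-hydrogen atoms, the corrections have their median at +18.1 kcal/mol; +16.1 kcal/mol to +19.7 kcal/mol holds four in five; for a similar step of a class not counted here: add 18.1 kcal/mol to its electronic reaction energy; margin 2.0 kcal/mol. The margin is too narrow for some kinds of joining, though, whose correction is only about 15 kcal/mol. Narrowed to this class (422 counted steps) the median correction is +16.9 kcal/mol and four in five fall between +15.4 kcal/mol and +18.3 kcal/mol; this step lies inside that range. To estimate the reaction energy in free energy of a further step of this class, add 16.9 kcal/mol to its electronic reaction energy and allow 1.5 kcal/mol (how far that range reaches from its median); such a margin covers the correction alone and says nothing of how accurate either reaction energy is. Here the rule by the count of molecules yields -39.0 kcal/mol and the calculation -39.8 kcal/mol: a gap of 0.8 kcal/mol, inside that rule's margin of 2.0 kcal/mol. With the class's median instead, -57.1 kcal/mol plus 16.9 kcal/mol makes -40.2 kcal/mol, 0.4 kcal/mol away from the computed -39.8 kcal/mol, inside the class's margin of 1.5 kcal/mol; on this step the class's rule is the closer of the two.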